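`O=c1o[cH:1][cH:9][cH:3][c:7]1C(F)(F)F.CC(C)(C)[C:4]#[CH:8]>>CC(C)(C)[C:4]1=[CH:8][C@H:1]2OC(=O)[C@:7]1(C(F)(F)F)[CH:3]=[CH:9]2`

`O=c1o[cH:1][cH:9][cH:3][c:7]1C(F)(F)F.[CH:4]#[CH:8]>>O=C1O[C@H:1]2[CH:9]=[CH:3][C@:7]1(C(F)(F)F)[CH:4]=[CH:8]2`

The two reactions drawn here belong to one class: read from left to right, each is a Diels-Alder reaction of a 2-pyrone with an alkyne.

In the tert-butyl member and the hydrogen member alike, one molecule is the same pyrone: a six-membered ring made of a ring oxygen, a carbonyl carbon and the four carbons C1, C9, C3 and C7. C1 stands next to the ring oxygen, C7 stands next to the carbonyl carbon, and C7 carries a trifluoromethyl group. The other molecule in each reaction is an alkyne with the triple bond C4-C8, and C8 carries a hydrogen atom in both. Two bonds form in both reactions, C7-C4 and C1-C8, and none breaks as drawn. Within the pyrone ring, C7-C3 and C9-C1 drop to single bonds and C3-C9 rises to a double bond. The triple bond C4-C8 becomes a double bond. The one group that is changed sits on C4: a tert-butyl group in the tert-butyl member, a hydrogen atom in the hydrogen member. C4 is itself a reacting atom, an end of the new bond C7-C4, and the atom across that bond is the carbon bearing the trifluoromethyl group. Each product is a bridged bicyclic lactone with C1 and C7 as its bridgeheads. Three bridges join them: the ring oxygen with the carbonyl carbon, C9 with C3, and C8 with C4, the last two each as a carbon-carbon double bond.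

Either member's barrier starts from the separated molecules; the level B3LYP-D3(BJ)/def2-SVP and the gas phase hold for every barrier here; the geometries come from B3LYP-D3(BJ)/def2-SVP for both kinds of energy, the harmonic frequencies from the same level; at 1.0 kcal/mol or less a gap counts as too close to call; the free energies are for 298.15 K, each molecule taken as an ideal gas at 1 atm; from two separated molecules a barrier in free energy also counts the free motion that is lost when the two move as one at the saddle point, which the electronic energy leaves out.

In electronic energy one finds a barrier of 18.9 kcal/mol for the tert-butyl member and of 17.9 kcal/mol for the hydrogen member; at 1.0 kcal/mol apart the two are too close to call.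

In free energy the calculation gives 32.6 kcal/mol for the tert-butyl member and 29.7 kcal/mol for the hydrogen member: the hydrogen member has the lower one, by 2.9 kcal/mol.

Between electronic energy and free energy the two barriers move by +13.7 kcal/mol (the tert-butyl member) and +11.8 kcal/mol (the hydrogen member); the gap between the two, counted as the hydrogen member's barrier less the tert-butyl member's, changes from -1.0 kcal/mol to -2.9 kcal/mol, by 1.9 kcal/mol.

Taking the counted pairs of the class together, 533 pairs of 315 reactions, a single barrier moves by a median of 13.3 kcal/mol, the gap of a pair by a median of 0.6 kcal/mol, signs left aside; eight of ten gaps keep within 1.9 kcal/mol; among the 344 pairs with a called gap in electronic energy the order is the same in free energy for 265, the other way round for 4 and too close to call for 75; this pair is among those counted.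

When a further pair of the class is taken up, the gap in free energy is estimated as the gap in electronic energy, plus or minus 1.9 kcal/mol in eight cases of ten; the barriers themselves move at least twice as far: 13.3 kcal/mol in the median against 0.6 kcal/mol; these numbers leave aside how near the harmonic treatment comes to the truth.

For this pair the gap's move is 1.9 kcal/mol: within the 1.9 kcal/mol of eight in ten; the order of the two is too close to call in electronic energy and called in free energy, with the hydrogen member the lower.

How often such an estimate holds was counted on some computed cases of the class; for further cases it may hold less often.

The electronic barriers are better taken from ωB97M-V/def2-TZVP, which on the same geometries gives 26.0 kcal/mol for the tert-butyl member and 22.2 kcal/mol for the hydrogen member. By those values the hydrogen member has the lower barrier.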